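I start with the drawn structure, `C[C:5](=[CH2:1])[O:2][CH2:3]/[CH:6]=[CH:4]/c1ccncc1`. C5 carries a methyl group, a double bond to the methylene C1, and the ether oxygen O2. O2 is tied to the methylene C3. C3 sits next to C6, and C6 is double-bonded to C4. C4 bears the pyridyl ring. The alkene between C6 and C4 is drawn trans.

What must change? I read it off `C[C:5](=[CH2:1])[O:2][CH2:3]/[CH:6]=[CH:4]/c1ccncc1>>C[C:5]([CH2:1][C@H:4](c1ccncc1)[CH:6]=[CH2:3])=[O:2]`. C1-C4 forms. O2-C3 breaks. In the product C5 has become the carbon of a methyl ketone, C3 is a terminal methylene of a vinyl group, and C4 is a stereocentre holding the pyridyl ring.

The six reacting atoms, C1, C5, O2, C3, C6 and C4, make a ring of six atoms at the transition state. Here is the fork. That ring can be a chair or a boat. The bonds are the same on both paths. The products as drawn differ only at C4: the chair is drawn giving `C=C[C@H](CC(C)=O)c1ccncc1`, the boat giving `C=C[C@@H](CC(C)=O)c1ccncc1`. They are mirror images of each other, and the hand drawn is arbitrary: the reactant is achiral, so each path gives both.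

What would one say from the structures alone? The forecaster reasoned that the chair would keep the forming and breaking bonds staggered. It reasoned that the boat would stack the two halves over each other and add a torsional penalty. The forecaster thought that the pyridyl group would sit comfortably in the chair, and that it should help both shapes equally. The methyl on C5 was expected to come closer to C3 in the boat. The forecaster judged that the chair path would have the lower barrier, by a margin it expected for open-chain cases.

I need a convention for energies: barriers are counted from the reactant at its lowest located minimum; unless something else is named they are given in electronic energy, in the gas phase, at ωB97M-V/def2-TZVP//B3LYP-D3(BJ)/def2-SVP. Which barrier is below the other: the blind forecast that the chair path would have the lower barrier holds: the barrier in electronic energy above the reactant at its lowest located minimum at ωB97M-V/def2-TZVP//B3LYP-D3(BJ)/def2-SVP in the gas phase on the chair path, 33.0 kcal/mol, is lower than that on the boat path, 36.1 kcal/mol. As to the size of the gap, the blind forecast of 4.0 kcal/mol for the gap by which the chair path would lie below the other, both barriers taken in electronic energy above the reactant at its lowest located minimum at ωB97M-V/def2-TZVP//B3LYP-D3(BJ)/def2-SVP in the gas phase, came out 0.9 kcal/mol too large, which counts as a hit.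

I commit to the verdict as computed. The barrier in electronic energy above the reactant at its lowest located minimum at ωB97M-V/def2-TZVP//B3LYP-D3(BJ)/def2-SVP in the gas phase of the chair path lies 3.1 kcal/mol below that of the boat path. On these electronic energies the chair path is favoured over the boat path, of the paths computed.

Does the product side separate the paths? In the calculation, the reaction energy in electronic energy between the separate, relaxed molecules of the two sides at ωB97M-V/def2-TZVP//B3LYP-D3(BJ)/def2-SVP in the gas phase on the boat path, -16.4 kcal/mol, and that on the chair path, -16.4 kcal/mol, are about the same.

Now the saddle points themselves. I take the chair. Its optimised structure has lengths of 2.36 Å for C1-C4 and 1.96 Å for O2-C3 at the chair transition state. Then the boat. There I find lengths of 2.44 Å for C1-C4 and 2.00 Å for O2-C3 at the boat transition state.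

How far have the bonds come? One definition is needed: by bond order is meant the Wiberg bond order in the IAO basis, at B3LYP-D3(BJ)/def2-SVP. On the chair path, the two forming and breaking bonds have made 44% of their change in bond order on average at the chair transition state, and O2-C3 is further along than C1-C4 at the chair transition state. The boat is next: at the boat transition state, O2-C3 is further along than C1-C4. Side by side, the mean share of their change in bond order that the two forming and breaking bonds have made at the boat transition state, 45%, and that at the chair transition state, 44%, are about the same. For the position along the path, the transition state is central in both paths. How evenly the bonds change is the next question, and the synchronicity at the boat transition state, 0.63, is smaller than that at the chair transition state, 0.70.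

One thing is left. Which distance at the transition state goes with the barrier here?

In this pair the lower barrier in electronic energy above the reactant at its lowest located minimum at ωB97M-V/def2-TZVP//B3LYP-D3(BJ)/def2-SVP in the gas phase goes with the shorter C1-C4 distance at the transition state.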